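Look at the amide `CNC(=O)CC(C)C(C)C` with me, and start with what hangs on the reacting atoms. With labels it reads `CC(C)C(C)C[C:8](=O)[NH:6][CH3:4]`. C8 is the carbonyl carbon: it carries its oxygen, a methylene group that leads into the branched alkyl chain, and the nitrogen N6. N6 carries one hydrogen and the methyl carbon C4. H4 is one of the hydrogens on C4. You see that the chain with its methyl branches sits one methylene away from C8 and takes no part in the change of bonds.

What has to happen to reach `CC(C)C(C)CC=O` and `C=N`? Read the whole step: `CC(C)C(C)C[C:8](=O)[NH:6][CH3:4]>>CC(C)C(C)C[CH:8]=O.[NH:6]=[CH2:4]`. C4-H4 breaks and C8-H4 forms, which turns the carbonyl carbon into an aldehyde carbon. N6-C8 breaks, which frees the nitrogen fragment. C4-N6 rises to a double bond, and the small imine is complete. Which atoms take part at the saddle point? H4, C4, N6 and C8, and there the reacting atoms form a ring of four atoms.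

The saddle point and the minima on both sides of it were optimised at B3LYP-D3(BJ)/def2-SVP; every other level named below is a single point on those geometries. Two questions are open for you. How high is the barrier of this hydrogen shift with cleavage of the amide bond? And how far does the number depend on the level at which you ask for it?

An energy needs a convention, and ours is this: barriers are counted from the minimum at the reactant end of the path; unless something else is named they are given in electronic energy, in the gas phase, at B3LYP-D3(BJ)/def2-SVP.

Now the barriers, one level after another. In the calculation, on the geometries optimised at B3LYP-D3(BJ)/def2-SVP, the saddle point's and those of the minima on both sides, the barrier in electronic energy above the minimum at the reactant end of the path in the gas phase comes to 91.9 kcal/mol at B3LYP-D3(BJ)/def2-SVP, 92.6 kcal/mol at B3LYP/def2-SVP, 91.8 kcal/mol at M06-2X/def2-TZVP and 91.6 kcal/mol at ωB97M-V/def2-TZVP.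

What lies at the other end of the path? Take the same order of levels. The geometry's own level yields a reaction energy in electronic energy between the minima at the two ends of the path at B3LYP-D3(BJ)/def2-SVP in the gas phase that comes to 38.9 kcal/mol. Next to it stands a reaction energy in electronic energy between the minima at the two ends of the path at B3LYP/def2-SVP//B3LYP-D3(BJ)/def2-SVP in the gas phase that comes to 37.8 kcal/mol. The third level returns a reaction energy in electronic energy between the minima at the two ends of the path at M06-2X/def2-TZVP//B3LYP-D3(BJ)/def2-SVP in the gas phase that comes to 37.7 kcal/mol. The fourth comes with a reaction energy in electronic energy between the minima at the two ends of the path at ωB97M-V/def2-TZVP//B3LYP-D3(BJ)/def2-SVP in the gas phase that comes to 36.8 kcal/mol.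

Only now do we turn to the shifts of the barrier, each one held against the level of the geometry. For the first of the single points, set against B3LYP-D3(BJ)/def2-SVP, B3LYP/def2-SVP//B3LYP-D3(BJ)/def2-SVP moves the barrier, counted from the minimum at the reactant end of the path, by 0.7 kcal/mol, which counts as about the same, both in electronic energy in the gas phase. For the second, set against B3LYP-D3(BJ)/def2-SVP, M06-2X/def2-TZVP//B3LYP-D3(BJ)/def2-SVP moves the barrier, counted from the minimum at the reactant end of the path, by 0.1 kcal/mol, which counts as about the same, both in electronic energy in the gas phase. And what of the remaining one? There, set against B3LYP-D3(BJ)/def2-SVP, ωB97M-V/def2-TZVP//B3LYP-D3(BJ)/def2-SVP moves the barrier, counted from the minimum at the reactant end of the path, by 0.3 kcal/mol, which counts as about the same, both in electronic energy in the gas phase.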